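At what point between reactant and product does the transition state of this ring closure lie, and how high is its barrier?

The step as drawn is `CO[C:8](C(=[OH+])[C:3](C)=[CH2:4])=[CH2:6]>>CO[C:8]1=C(O)[C+:3](C)[CH2:4][CH2:6]1`. The step drawn here, read from left to right, is a Nazarov cyclisation.

The reactant `[CH2:4]=[C:3](C)C(=[OH+])[C:8](=[CH2:6])OC` has a central carbon double-bonded to a protonated oxygen, and that carbon carries two alkene arms. One arm starts at C3, which bears a methyl group and is double-bonded to the methylene end C4. The other starts at C8, which bears a methoxy group and is double-bonded to the methylene end C6. The product `CO[C:8]1=C(O)[C+:3](C)[CH2:4][CH2:6]1` holds a five-membered ring. One bond forms, C4-C6, and it joins the two methylene ends. C4-C3 drops to a single bond, C8-C6 drops to a single bond, the bond from C8 to the central carbon rises to a double bond, and the bond from that carbon to the protonated oxygen drops to a single bond. The formal positive charge stands on oxygen in the reactant and on C3 in the product.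

How long is the new bond at the saddle point? The optimised structure, with a single imaginary frequency of 431i cm-1, has C4-C6 at 2.31 Å at the transition state, and the finished ring has C4-C6 at 1.54 Å at the product end of the path.

How far have the three carbon-carbon bonds at the methylene ends come? Bond orders are Wiberg bond orders in the IAO basis and charges are IAO charges, at B3LYP-D3(BJ)/def2-SVP. The saddle point carries a bond order of 0.37 for C4-C6 at the transition state, beside a bond order of 1.43 for C4-C3 and a bond order of 1.42 for C8-C6. C4-C6 stands at 34% of its change in bond order. The transition state is early.

Does charge pass between the two methylene ends on the way up? The calculation places -0.17 e on C4 at the reactant end of the path and -0.17 e on C4 at the transition state. For the other end it has -0.26 e on C6 at the reactant end of the path and -0.27 e on C6 at the transition state.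

What remains is the energy. The level is ωB97M-V/def2-TZVP//B3LYP-D3(BJ)/def2-SVP in the gas phase and the energies are given in electronic energy, unless something else is named; a barrier is counted from the reactant at its lowest located minimum. The path runs in one stage. The climb comes out as a 13.6 kcal/mol barrier in electronic energy above the reactant at its lowest located minimum at ωB97M-V/def2-TZVP//B3LYP-D3(BJ)/def2-SVP in the gas phase. The ring closure ends with a reaction energy of -29.7 kcal/mol in electronic energy between the separate, relaxed molecules of the two sides at ωB97M-V/def2-TZVP//B3LYP-D3(BJ)/def2-SVP in the gas phase.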